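Two bonds have to be made in `Cc1cccc([C:9]#[N+:3][S-:4])c1.C[C:8]#[CH:1]>>Cc1cccc(-[c:9]2[n:3][s:4][cH:1][c:8]2C)c1`: C9-C8 and S4-C1, and none has to be broken outright. In the first reactant, C9 carries a benzene ring with a methyl group on it and is joined by a triple bond to N3, which bears a formal positive charge and is bonded to S4, which bears a formal negative charge. The other reactant holds a triple bond between C8 and C1; C8 carries a methyl group and C1 a hydrogen. C9-N3 and C8-C1 are the two bonds whose order has to change: each is drawn as a triple bond on the left and stands as a ring bond on the right. The drawn product has a five-membered ring with one nitrogen and one sulfur in it, and the benzene ring with its methyl group remains as a substituent. Read around the new ring, the atoms run C9, N3, S4, C1, C8 and back to C9.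

The step drawn here, read from left to right, is a 1,3-dipolar cycloaddition of a nitrile sulfide to an alkyne.

For the energies that come next, barriers are counted from the complex of the two partners; unless something else is named they are given in electronic energy, in the gas phase, at B3LYP-D3(BJ)/def2-SVP. Throughout, bond orders are Wiberg bond orders in the IAO basis. The atoms to watch are C9 and C8 on one side, S4 and C1 on the other. In the calculation, at 2% of the stretch of the path in which the bonds change the electronic energy at B3LYP-D3(BJ)/def2-SVP in the gas phase is 11.5 kcal/mol above the complex of the two partners, with C9-C8 at 2.65 Å (bond order 0.06), S4-C1 at 2.84 Å (0.09).

Where does the transition state lie? The transition state lies at 25% of the stretch of the path in which the bonds change, and judged by how far the bond changes have come, the transition state is early. How high is the barrier? The calculation gives a barrier of 16.6 kcal/mol in electronic energy above the complex of the two partners at B3LYP-D3(BJ)/def2-SVP in the gas phase. Beside that value stands a barrier of 19.0 kcal/mol in electronic energy above the complex of the two partners at ωB97M-V/def2-TZVP//B3LYP-D3(BJ)/def2-SVP in the gas phase.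

Do the two new bonds change together or one after the other? S4-C1 and C9-C8 are about equally far along at the transition state. Over the stretch as a whole, C9-C8 is half changed at 46% of the stretch of the path in which the bonds change, and S4-C1 is half changed at 47% of that stretch. In how many stages does the path run? The path runs in one stage.

C9-C8 and S4-C1 are the bonds to read once more. At 50% of the stretch of the path in which the bonds change the electronic energy at B3LYP-D3(BJ)/def2-SVP in the gas phase is 2.5 kcal/mol above the complex of the two partners, with C9-C8 at 1.93 Å (bond order 0.67), S4-C1 at 2.44 Å (0.65). The point at 50% of that stretch is not the path's end: its energy stands 72.1 kcal/mol above the minimum at the product end of the path. The whole step comes out with a reaction energy in electronic energy between the minima at the two ends of the path at B3LYP-D3(BJ)/def2-SVP in the gas phase that comes to -69.6 kcal/mol. For steps of this kind the more reliable ωB97M-V/def2-TZVP puts the reaction energy about 8 kcal/mol lower than B3LYP-D3(BJ)/def2-SVP does, which would make it about -78 kcal/mol for this step.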